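A: The forecaster saw only the structures and the bonds that change. It saw no number of the calculation. The step as drawn: `[nH]1c([c:7]2[C:5]([C@](Oc2nc1)(C)c1ccccc1)=[CH2:2])=O.C[CH:3]C>>O=c1[c:7]2c(O[C@](C)([C:5]2[CH2:2][CH:3](C)C)c2ccccc2)nc[nH]1`

B: What kind of step is that?

A: The step is an attack of a carbon radical on the methylene end of a vinyl arene.

B: Name the atoms for me.

A: C2 is the methylene carbon of the substrate, and C5 is the ring carbon that carries it. C7 is the ring carbon bonded to C5 and to the carbonyl carbon. C3 is the radical centre of the isopropyl radical. In the product, C2-C3 is a new bond, C2-C5 has dropped to a single bond, and the unpaired electron sits on C5.

B: What did the forecaster make of that product radical?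

A: The forecaster reasoned that attack at C2 would leave a tertiary radical on C5, delocalised into the ring. A step of that kind should be strongly exothermic.

B: Any help from polarity?

A: The forecaster thought the isopropyl radical nucleophilic and the alkene electron-poor. It judged the alkene more reactive than a simple styrene.

B: What would keep a barrier in place at all?

A: The forecaster assumed that the secondary radical would leave some intrinsic barrier. The forecaster argued that binding between the two partners would add to the barrier. A strongly exothermic step should also have an early transition state, with C2-C3 long.

B: Now the calculation. What stands behind its numbers?

A: Both geometries and energies rest on a neural network potential named OrbMol v2. From here on, barriers count from the two partners' complex, as gas-phase electronic energy.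

B: How high is the step?

A: The addition has a barrier that comes to 4.0 kcal/mol. The blind guess of 6.5 kcal/mol for the barrier proved 2.5 kcal/mol too high. The barrier starts from a single conformer and arrangement of the partners, and a lower one may exist.

B: And the overall energy?

A: Next comes a reaction energy that comes to -33.7 kcal/mol between the minima at either end.

B: What do the bonds beside the new one look like?

A: The computation yields C2-C5 of length 1.33 Å at the reactant end of the path, C2-C5 measuring 1.35 Å at the transition state and C2-C5 measuring 1.49 Å at the end of the path. The neighbouring ring bond shows a C5-C7 length of 1.45 Å at the start of the path, C5-C7 measuring 1.44 Å at the saddle and C5-C7 measuring 1.38 Å at the product end of the path.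

B: And the new bond itself?

A: The product has C2-C3 at 1.55 Å at the product end of the path. At the saddle point the structure has C2-C3 at 2.35 Å in the transition structure. The forecast of 2.33 Å for C2-C3 ended up 0.02 Å too short. The potential imitates ωB97M-V with def2-TZVPD.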